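`C[C@@H:7]1[S:4][CH:1]=[C:8]1c1ccoc1>>C/[CH:7]=[C:8](\c1ccoc1)[CH:1]=[S:4]` is the 3-furyl member and `C[C@H:7]1[S:4][CH:1]=[C:8]1c1ccco1>>C/[CH:7]=[C:8](\c1ccco1)[CH:1]=[S:4]` the 2-furyl member. The pair shown is made of two reactions of a single class: each time, from left to right as drawn, a four-electron ring opening of a 2H-thiete.

Apart from the reactant's configuration at C7, which does not affect the energies, one thing differs between the two drawings: which carbon of the furan ring carries the link to the rest of the molecule. In the 3-furyl member that furan carbon has another ring carbon between it and the ring oxygen; in the 2-furyl member it is bonded straight to the ring oxygen. On the left-hand side of each reaction stands a four-membered ring of S4, C1, C8 and C7: one sulfur and three carbons. C7 carries a methyl group, and C1 and C8 are joined by a double bond. On the right-hand side the ring is gone, and an open chain stands in its place, with a thioaldehyde at one end, made up of C1 and S4, and the methyl group on C7 at the other. In both members S4-C7 breaks. S4-C1 rises to a double bond and C8-C7 rises to a double bond, while C1-C8 drops to a single bond. The furyl group sits on C8 on both sides of each reaction, so it stands directly on an atom whose bonds change.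

Lower means more negative or less positive, and a lower member is named only where the two differ by more than 1.0 kcal/mol; for both members the reaction energy is taken between the reactant and the product, each at its lowest located minimum, right-hand side less left-hand side; at neither level is a structure relaxed again: reactants and products stand as optimised at B3LYP-D3(BJ)/def2-SVP; the reaction energies compared are electronic ones, for the gas phase. Taken at B3LYP-D3(BJ)/def2-SVP, the reaction energy is -4.7 kcal/mol in the 3-furyl member's case and -4.2 kcal/mol in the 2-furyl member's; neither is named as the lower, since 0.5 kcal/mol is too close to call. The 3-furyl member has a reaction energy of -4.3 kcal/mol at B3LYP-D3(BJ)/def2-TZVP, the 2-furyl member one of -2.9 kcal/mol; the two differ by 1.4 kcal/mol, with the 3-furyl member the lower. The 2-furyl member's reaction energy less the 3-furyl member's equals the energy of an exchange on paper, in which the 2-furyl member's reaction runs forwards and the 3-furyl member's backwards. Putting B3LYP-D3(BJ)/def2-TZVP in place of B3LYP-D3(BJ)/def2-SVP shifts the 3-furyl member's reaction energy by +0.4 kcal/mol and the 2-furyl member's by +1.3 kcal/mol; the difference was +0.5 kcal/mol and becomes +1.4 kcal/mol: a change of 0.9 kcal/mol. Within the class (54 counted pairs from 45 reactions), the median shift of a reaction energy is 0.4 kcal/mol in size, the median change of a difference 0.5 kcal/mol; eight in ten differences change by 1.2 kcal/mol or less; a lower member is named at B3LYP-D3(BJ)/def2-SVP in 40 pairs; at B3LYP-D3(BJ)/def2-TZVP that member stays lower in 38, gives way in none, and the call is too close in 2; this pair is one of the pairs counted for the class. For a pair of the class that was not counted, take the difference at B3LYP-D3(BJ)/def2-TZVP to be its value at B3LYP-D3(BJ)/def2-SVP: within 1.2 kcal/mol of that value eight times out of ten; the lower member stays the lower in 38 of 40 pairs that can be ranked; for a single reaction energy the median shift, 0.4 kcal/mol, is not above the 0.5 kcal/mol by which a difference changes; whether either level is right in itself, these counts do not say. Held against that rule, this pair's difference changes by 0.9 kcal/mol, within the rule's 1.2 kcal/mol; and a ranking is possible at B3LYP-D3(BJ)/def2-TZVP (the 3-furyl member lower) but not at B3LYP-D3(BJ)/def2-SVP.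

How often such an estimate holds was counted on some computed cases of the class; for further cases it may hold less often.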